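Each member is a bridged bicyclic lactone, and the parent reaction is drawn as `O=[C:1]1[C@H:5]2[CH:7]=[CH:4][C@@H:3]([O:6]1)[CH:8]=[CH:11]2>>O=[C:1]=[O:6].[cH:5]1[cH:7][cH:4][cH:3][cH:8][cH:11]1`. The carbonyl carbon C1 is bonded to C5 and to O6, and O6 is bonded to C3. This bridge spans the carbon ring of C3, C4, C7, C5, C11 and C8, which carries two drawn double bonds, one between C7 and C4 and one between C8 and C11. Two bonds break, C5-C1 and C3-O6: the bridge leaves as carbon dioxide, and the carbon ring ends as an aromatic ring. The member with hydrogen on C8 is `O=[C:1]1[O:6][C@H:3]2[CH:8]=[CH:11][C@@H:5]1[CH:7]=[CH:4]2`, and the other member, `O=[C:1]1[O:6][C@H:3]2[CH:4]=[CH:7][C@@H:5]1[CH:11]=[C:8]2c1ccccn1`, has a 2-pyridyl group there. Neither breaking bond ends on C8, but C8 is bonded to C3, the atom that parts from O6. The change sits next to a reacting atom.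

The forecaster reasoned that a 2-pyridyl ring would extend conjugation over the forming aromatic ring. It reasoned that the group would accept a little of the polarization along the stretching carbon-oxygen bond. It thought the group would be twisted in the reactant and would gain less from conjugation there than in the flattening transition state. The forecaster concluded that the 2-pyridyl member would have the lower barrier, and it guessed the size of the gap.

Energies are given in electronic energy at ωB97M-V/def2-TZVP//B3LYP-D3(BJ)/def2-SVP in the gas phase, unless something else is named, and a barrier is counted from the reactant at its lowest located minimum. Concerning the order of the two members, the blind forecast that the 2-pyridyl member would have the lower barrier does not hold: the barrier in electronic energy above the reactant at its lowest located minimum at ωB97M-V/def2-TZVP//B3LYP-D3(BJ)/def2-SVP in the gas phase for the hydrogen member, 18.7 kcal/mol, is lower than that for the 2-pyridyl member, 20.6 kcal/mol. As for the size of the gap, the blind forecast of 1.5 kcal/mol for the gap by which the 2-pyridyl member would lie below the other, both barriers taken in electronic energy above the reactant at its lowest located minimum at ωB97M-V/def2-TZVP//B3LYP-D3(BJ)/def2-SVP in the gas phase, came out 3.4 kcal/mol too large. From one member to the other, the barrier in electronic energy above the reactant at its lowest located minimum at ωB97M-V/def2-TZVP//B3LYP-D3(BJ)/def2-SVP in the gas phase of the 2-pyridyl member lies 1.9 kcal/mol above that of the hydrogen member.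

The transition states come next, and the bond to ask about is C3-O6, on the atom beside the changed group. By bond order is meant the Wiberg bond order in the IAO basis, at B3LYP-D3(BJ)/def2-SVP. At the transition state of the hydrogen member, C3-O6 is further along than C5-C1, and C3-O6 is further along than C5-C1 at the transition state of the 2-pyridyl member. The bond to set beside it is C5-C1, at the other end of the bridge. Across the pair, the two members are about the same in the C5-C1 distance, the C3-O6 distance, the share of its change in bond order that C5-C1 has made and the share of its change in bond order that C3-O6 has made, all at the transition state. On the position along the path, the transition state is early in both members.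

The path ends at carbon dioxide with `c1ccccc1` for the hydrogen member and `c1ccc(-c2ccccn2)cc1` for the 2-pyridyl member. For the step as a whole, the reaction energy in electronic energy between the separate, relaxed molecules of the two sides at ωB97M-V/def2-TZVP//B3LYP-D3(BJ)/def2-SVP in the gas phase for the 2-pyridyl member, -42.5 kcal/mol, is higher than that for the hydrogen member, -45.4 kcal/mol. The reader may set a second pair of barriers beside the first: the barrier in electronic energy above the reactant at its lowest located minimum at B3LYP-D3(BJ)/def2-SVP in the gas phase for the 2-pyridyl member, 16.1 kcal/mol, is higher than that for the hydrogen member, 13.9 kcal/mol.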